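On the board we have `O[CH:8]1C[CH:6]1[NH:14]/[CH:1]=[CH:15]\[CH3:5]>>O[CH2:8]C[CH-:6]/[NH+:14]=[CH:1]\[CH:15]=[CH2:5]`, the first reaction, and under it `[H]/N=[CH:12]/[C:3](C)(O)[CH:13]=[CH2:10]>>[H]/N=[CH:12]/[CH2:10]/[CH:13]=[C:3](\C)O`, the second reaction. Which of the two barriers is the higher, that of the cyclopropane ring opening with a hydrogen passed from carbon to carbon or that of the imine carbon migrating across an allyl unit, and what happens to the gap between them on the way from electronic energy to free energy?

We begin with the first reaction and read its reactant, `O[CH:8]1C[CH:6]1[NH:14]/[CH:1]=[CH:15]\[CH3:5]`, atom by atom. It is a cyclopropane, a ring of three carbon atoms. C8 bears a hydroxyl group, C6 bears the nitrogen N14, and the third ring carbon is an unlabelled methylene. N14 is a secondary amine nitrogen: it has one hydrogen of its own, C6 on one side and C1 on the other. C1 is joined to C15 by a double bond, and C15 carries the methyl carbon C5. The nitrogen thus sits on a propenyl group. H5 is one of the three hydrogens on C5. We count the bonds to hydrogen while we are here: three on C5, one each on C15, C1, N14, C6 and C8, two on the ring methylene and one on the oxygen, eleven altogether.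

What changes? Two bonds break and one forms. C8-C6 breaks, and the three-membered ring is gone. C5-H5 breaks and C8-H5 forms: the hydrogen departs from the methyl end of the chain and arrives at the carbon with the hydroxyl group. Along the chain C5-C15 rises to a double bond and C1-C15 drops to a single bond. In the product, `O[CH2:8]C[CH-:6]/[NH+:14]=[CH:1]\[CH:15]=[CH2:5]`, C8 is a methylene carbon bearing the hydroxyl group, the end of an open chain. C6 is drawn with a formal negative charge, N14 with a formal positive charge and a double bond to C1, and C15 and C5 make up a terminal vinyl group. The open chain, the two formal charges and the vinyl end are what the product has and the reactant has not.

The second reaction starts from `[H]/N=[CH:12]/[C:3](C)(O)[CH:13]=[CH2:10]`, an open-chain molecule. C12 is the carbon of an imine whose nitrogen carries one hydrogen. C12 is bonded to C3, a carbon with four different neighbours: C12 itself, a methyl group, a hydroxyl group and the vinyl carbon C13. C13 is doubly bonded to the terminal methylene C10. Again we count the bonds to hydrogen: one on the nitrogen, one on C12, three on the methyl group, one on the oxygen, one on C13 and two on C10, nine altogether.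

Here one bond breaks and one forms. C3-C12 breaks and C10-C12 forms: the imine carbon lets go of the carbon with the hydroxyl group and attaches at the other end of the vinyl group. C3-C13 rises to a double bond and C10-C13 drops to a single bond. The reacting atoms C12, C3, C13 and C10 form a ring of four atoms at the transition state. In the product, `[H]/N=[CH:12]/[CH2:10]/[CH:13]=[C:3](\C)O`, C3 is an enol carbon, with its methyl and hydroxyl groups and a double bond to C13, and C10 is a methylene between C13 and C12. The imine group is drawn at the end as it was at the start, and each of the nine bonds to hydrogen joins the same two atoms throughout.

Now we step back from the board. Each molecule holds one nitrogen and one hydroxyl group. Each breaks a carbon-carbon bond at the very carbon that bears the hydroxyl group, and each moves a carbon-carbon double bond by one position along a unit of three carbons. They also part in many ways. One reactant has a small ring and the other is a chain; one product carries formal charges and the other carries none; one nitrogen goes from amine to a doubly bonded, charged nitrogen while the other stays an imine nitrogen; and the atom that travels is a hydrogen in one case and a carbon in the other. Reading both drawings for what moves, in the first reaction a hydrogen is among the atoms whose bonds form or break, in the second reaction none is; both start from one molecule and end as one.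

The level is ωB97M-V/def2-TZVP on geometries from B3LYP-D3(BJ)/def2-SVP in the gas phase throughout; each barrier is counted from the minimum at the reactant end of the path. A frequency calculation at B3LYP-D3(BJ)/def2-SVP gives the zero-point and thermal terms; the temperature is 298.15 K. The barrier of the first reaction, kind by kind, in kcal/mol: 68.5 (electronic energy), 64.7 (with zero-point energy), 64.1 (enthalpy), 65.8 (free energy, harmonic, 1 atm), 65.5 (free energy, low modes after Grimme, 1 M). From electronic energy to free energy, the second reaction's barrier in kcal/mol reads 69.7 (electronic energy), 67.5 (zero-point energy added), 67.2 (enthalpy), 68.1 (free energy, harmonic, 1 atm), 67.9 (free energy, low modes after Grimme, 1 M). Moving the standard state from 1 atm to 1 M leaves both free-energy barriers as they are: in each reaction one species goes in and one saddle point comes out. What is left of the last step once the standard state is set aside, -0.3 in the first reaction and -0.2 kcal/mol in the second, is the low modes' treatment after Grimme.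

Back to the ring opening with its travelling hydrogen and the migrating imine carbon: in electronic energy the second reaction's barrier is the higher by 1.2 kcal/mol, in free energy (low modes after Grimme, 1 M) by 2.4 kcal/mol: the gap has grown by 1.2 kcal/mol. For our hydrogen H5, going from the methyl carbon C5 to the ring carbon C8, -3.8 kcal/mol is the first reaction's zero-point step; the 830 reactions from one molecule, where a hydrogen goes from carbon to carbon, have a median of -3.7, with the first tenth at -5.2 and the last at -2.7 kcal/mol: it lies between the two tenths. The imine carbon's walk across the allyl unit touches carbon atoms alone, and among the 2,894 reactions from one molecule with no hydrogen among the atoms whose bonds form or break, whose changing bonds close a ring of four, the zero-point step has a median of -1.9 and its first and last tenth at -3.3 and -0.8 kcal/mol: the second reaction's, -2.2 kcal/mol, lies between these two tenths. Setting the hydrogen shift beside the carbon shift, we find that adding zero-point energy moves the first reaction's barrier by -3.8 and the second reaction's by -2.2 kcal/mol: the first reaction's step is the lower by 1.6 kcal/mol. Our count of bonds to hydrogen on the two reactants comes back here: above 2,500 cm-1 the first reaction has eleven modes in the reactant and ten at the saddle point, the second nine and nine; in both the first count equals the number of bonds to hydrogen atoms; C5-H5, the one bond to hydrogen that breaks in the first reaction, stands beside one such mode that is missing at its saddle point; the second reaction has no bond to hydrogen that breaks and keeps every such mode. For the methyl hydrogen that departs and for the carbon that migrates, the calculation finds that the first reaction's zero-point step has -4.9 from the modes above 2,500 cm-1 and +1.1 kcal/mol from all other modes together, the second's -0.8 and -1.4 kcal/mol: the part of the modes above 2,500 cm-1 is the lower in the first reaction, by 4.1 kcal/mol. We put a hydrogen shift beside a carbon shift, and in this pair, as in 79 of 100 of its kind, the lower zero-point step is that of the reaction with a hydrogen among the atoms whose bonds form or break. The modes above 2,500 cm-1 are the stretches of the bonds to hydrogen; in the first reaction the one such bond that breaks has no stretch of that kind at the saddle point: it has become the motion over the barrier, which carries no zero-point energy: so the first reaction's barrier with zero-point energy falls.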